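`O=[N+]([O-])c1cccc([C@H:5]2[CH:3]=[CH:2][CH2:1][S@@:8](=O)[O:9]2)c1`

The question: what does the exchange of the 3-nitrophenyl group on C5 for a trifluoromethyl group do to the barrier and to the transition state of the ring opening?

Both reactions start from a ring of six atoms, C5, C3, C2, C1, S8 and O9, with a further oxygen on S8 and a double bond between C2 and C3. The 3-nitrophenyl member is `O=[N+]([O-])c1cccc([C@H:5]2[CH:3]=[CH:2][CH2:1][S@@:8](=O)[O:9]2)c1>>O=[N+]([O-])c1cccc(/[CH:5]=[CH:3]/[CH:2]=[CH2:1])c1.O=[S:8]=[O:9]`, and the trifluoromethyl member is `O=[S@:8]1[CH2:1][CH:2]=[CH:3][C@@H:5](C(F)(F)F)[O:9]1>>O=[S:8]=[O:9].FC(F)(F)/[CH:5]=[CH:3]/[CH:2]=[CH2:1]`. In both, C1-S8 and C5-O9 break in the same step, and S8 and O9 leave as sulfur dioxide. C1-C2 rises to a double bond, C2-C3 drops to a single bond and C3-C5 and S8-O9 rise to double bonds, and the product is a diene that carries the group on C5.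

The one difference is that group. It stands directly on C5, an atom that loses a bond. C1, the carbon of the other breaking bond, sits three bonds from C5 either way round the ring. Three questions are open. How high is the barrier with each group? What happens at C5-O9, the bond on the changed atom, and what at C1-S8? Where does the step end?

To begin with the barrier, the level is ωB97M-V/def2-TZVP//B3LYP-D3(BJ)/def2-SVP in the gas phase and the energies are given in electronic energy, unless something else is named; a barrier is counted from the reactant at its lowest located minimum. In the calculation, going from the 3-nitrophenyl member to the trifluoromethyl member raises the barrier in electronic energy above the reactant at its lowest located minimum at ωB97M-V/def2-TZVP//B3LYP-D3(BJ)/def2-SVP in the gas phase by 4.5 kcal/mol, from 20.7 kcal/mol to 25.2 kcal/mol.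

Now each member's transition state, one bond at a time, beginning at the atom that carries the group. There, C5-O9 at the transition state of the 3-nitrophenyl member, 1.96 Å, is longer than that bond at the transition state of the trifluoromethyl member, 1.92 Å. Then comes the other breaking bond, where C1-S8 at the transition state of the 3-nitrophenyl member, 2.20 Å, is shorter than that bond at the transition state of the trifluoromethyl member, 2.30 Å.

Bond orders come next, and the bond orders are of Wiberg's kind, in the IAO basis, at B3LYP-D3(BJ)/def2-SVP. How far have the two breaking bonds come? The mean share of their change in bond order that the two breaking bonds have made at the transition state of the 3-nitrophenyl member, 52%, and that at the transition state of the trifluoromethyl member, 55%, are about the same. How evenly do they change? The synchronicity at the transition state of the trifluoromethyl member, 0.98, is larger than that at the transition state of the 3-nitrophenyl member, 0.90. And where does the saddle point stand on the path? The transition state is central in both members.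

Where does the step end? Computed from one end of the step to the other, the reaction energy in electronic energy between the separate, relaxed molecules of the two sides at ωB97M-V/def2-TZVP//B3LYP-D3(BJ)/def2-SVP in the gas phase for the 3-nitrophenyl member, 5.5 kcal/mol, and that for the trifluoromethyl member, 4.6 kcal/mol, are about the same. A second pair of barriers stands beside the first: the barrier in electronic energy above the reactant at its lowest located minimum at B3LYP-D3(BJ)/def2-SVP in the gas phase for the 3-nitrophenyl member, 17.2 kcal/mol, is lower than that for the trifluoromethyl member, 21.4 kcal/mol.

Which of the distances at the transition state goes along with the barrier here?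

In this pair the lower barrier in electronic energy above the reactant at its lowest located minimum at ωB97M-V/def2-TZVP//B3LYP-D3(BJ)/def2-SVP in the gas phase goes with the shorter C1-S8 distance at the transition state.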